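On seeing the two structures, the forecaster thought of a cycloaddition in which a four-carbon unit of one molecule closes a ring with a two-carbon unit of the other. The structures as drawn carry this reading. Partner A is `[CH2:1]=[CH:3][C:2](=[CH2:6])C`, which bears C1, C2, C3 and C6, and partner B is `[CH2:4]=[CH:9]C(=O)OC`, which bears C4 and C9. The whole change is `C[C:2]([CH:3]=[CH2:1])=[CH2:6].COC(=O)[CH:9]=[CH2:4]>>COC(=O)[C@@H:9]1[CH2:1][CH:3]=[C:2](C)[CH2:6][CH2:4]1`. In partner A the methyl group stands on C2, and C1 and C6 are the two methylene ends of the conjugated chain. In partner B the ester group stands on C9, and C4 is the methylene end. C1-C9 forms and C6-C4 forms, so a six-membered carbocycle closes. C3-C2 rises to a double bond. C1-C3 drops to a single bond, C2-C6 drops to a single bond, and C9-C4 drops to a single bond. In the product the methyl group on C2 and the ester group on C9 stand across the ring from each other.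

The forecaster reasoned that the two new bonds would not develop to the same extent. It reasoned that C1 should be the more nucleophilic end of partner A, which is probably a mistake, as the methyl group on C2 favours C6 in that role. The forecaster mistakenly argued that the ester group would stabilise negative character building up at C4 while C1 attacks C9, whereas the ester in fact stabilises such character at C9 when C4 is attacked. From these two thoughts the forecaster concluded that C1-C9 should be the shorter of the two forming bonds at the saddle point, and that C6-C4 should be the longer one. The forecaster judged that the difference between the two lengths would be moderate for an alkyl-substituted partner A and an ester-bearing partner B. For the barrier, the forecaster assumed a cycloaddition of normal electron demand with a well activated partner B, and it reasoned that zero-point energy and a dispersion-corrected functional should be counted in. As to the place of the saddle point on the path, the forecaster pictured forming bonds much longer than in the product, and it thought that the skeleton of partner A would be only partly altered there.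

The geometry comes before any energy. The located saddle point is the exo one, with the ester carbonyl group s-cis to the reacting C9-C4 double bond; its reacting atoms form a ring of six atoms, and it carries a single imaginary frequency of 447i cm-1. At the bond next to the ester group, the optimised structure has a C1-C9 distance of 2.47 Å at the transition state. The forecast of 2.22 Å for C1-C9 came out 0.25 Å too short. The other new bond joins the two methylene ends C6 and C4, and here the calculation finds a C6-C4 distance of 2.10 Å. For this second length, the forecast of 2.50 Å for C6-C4 came out 0.40 Å too long. Set side by side, C6-C4 at the transition state, 2.10 Å, is shorter than C1-C9, 2.47 Å. The motion along the imaginary mode is divided between the two contacts: of the stretching of the two forming bonds in the imaginary mode, C6-C4 makes up 65%.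

How far have the bonds come at this point? A word on conventions is needed: charges are IAO charges and bond orders are Wiberg bond orders in the IAO basis, at B3LYP-D3(BJ)/def2-SVP. In these terms C1-C9 has made 26% of its change in bond order at the transition state, and C6-C4 has made 44% of its change in bond order. On average the two forming bonds stand at 35% of their change in bond order. The bonds of the old pi framework are counted in the same way: partner A shows a C1-C3 bond order of 1.60, a C2-C6 bond order of 1.45 and a C3-C2 bond order of 1.31. In partner B the calculation gives a C9-C4 bond order of 1.47. On the position of the saddle point along the path, the blind forecast that the transition state would be early holds: the transition state is early.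

The frontier orbitals and the charge flow between the partners come next. The gap from the HOMO of partner A to the LUMO of partner B at B3LYP-D3(BJ)/def2-SVP, 5.0 eV, is smaller than the gap from the HOMO of partner B to the LUMO of partner A at B3LYP-D3(BJ)/def2-SVP, 6.9 eV. At the saddle point partner A has given up 0.11 e of charge at the transition state.

What remains is the height of the climb. The convention for the energies is this: unless something else is named, an energy here is an electronic energy with zero-point energy at ωB97M-V/def2-TZVP on geometries from B3LYP-D3(BJ)/def2-SVP in the gas phase, and a barrier is counted from the separated molecules. Bending the two molecules into their saddle-point shapes has a price, and the electronic distortion energy of partner B at B3LYP-D3(BJ)/def2-SVP in the gas phase, 8.9 kcal/mol, is smaller than that of partner A, 18.6 kcal/mol. Against this stands an electronic interaction energy of -16.4 kcal/mol between the two distorted partners at the transition state at B3LYP-D3(BJ)/def2-SVP in the gas phase. At the level of the geometries the outcome is an 11.0 kcal/mol barrier in electronic energy above the separated molecules at B3LYP-D3(BJ)/def2-SVP in the gas phase. The ring closure as a whole comes with a -41.5 kcal/mol reaction energy in electronic energy with zero-point energy between the separate, relaxed molecules of the two sides at ωB97M-V/def2-TZVP//B3LYP-D3(BJ)/def2-SVP in the gas phase. With the refined energies and the zero-point term, the computed climb is a 19.4 kcal/mol barrier in electronic energy with zero-point energy above the separated molecules at ωB97M-V/def2-TZVP//B3LYP-D3(BJ)/def2-SVP in the gas phase. The blind forecast of 19.0 kcal/mol for the barrier in electronic energy with zero-point energy above the separated molecules at ωB97M-V/def2-TZVP//B3LYP-D3(BJ)/def2-SVP in the gas phase came out 0.4 kcal/mol too low, which counts as a hit.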